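What is the course of the step `CO[CH:1](/[N:3]=[CH:5]/C)[CH3:6]>>CO/[CH:1]=[N:3]/[CH:5](C)[CH3:6]` along its path, and how high is its barrier?

C1 carries a methoxy group, a hydrogen and the methyl carbon C6, and it is joined to N3 by a single bond. N3 is double-bonded to C5, an imine carbon that bears a hydrogen and a methyl group. On the other side of the arrow, C1 still has its methoxy group and its hydrogen, but it is double-bonded to N3. C5 now bears two methyl groups, and C6 is one of them. Reading the two structures against each other, C6-C1 breaks and C5-C6 forms. C1-N3 rises to a double bond, and C5-N3 drops to a single bond.

The forecaster reasoned that the oxygen lone pair of the methoxy group would stabilize C1 as C6 departs. The forecaster argued that this should make cleavage of C6-C1 the cheap part of the motion. The forecaster concluded that the barrier should fall below the values of a purely hydrocarbon shift. C6-C1 should therefore loosen ahead of bond formation at C5. The forecaster expected C6 to be nearly free before C5-C6 had become substantial. The forecaster judged that an exothermic step with a stabilized departure should put the transition state about midway. The forecaster expected a single transition state with no intermediate or shoulder.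

For the energies that come next, unless something else is named, an energy here is an electronic energy at B3LYP-D3(BJ)/def2-SVP in the gas phase, and a barrier is counted from the minimum at the reactant end of the path. In the same way, by bond order is meant the Wiberg bond order in the IAO basis, by charge the IAO charge.

The bonds to watch along the path are C5-C6 and C6-C1. 1% into the stretch of the path in which the bonds change, the electronic energy at B3LYP-D3(BJ)/def2-SVP in the gas phase stands at 69.9 kcal/mol above the minimum at the reactant end of the path; C5-C6 is 2.42 Å long (bond order 0.02), C6-C1 is 1.86 Å long (0.89).

Where does the transition state lie? The transition state lies at 44% of the stretch of the path in which the bonds change. On its position, the blind forecast that the transition state would be central holds: the two forming and breaking bonds have made 43% of their change in bond order at the transition state, on average: by that measure (under 40% early, over 60% late) it is central; where it lies on the way, in per cent of the stretch, is another measure.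

How high is the transition state? The calculation gives a barrier in electronic energy above the minimum at the reactant end of the path at ωB97M-V/def2-TZVP//B3LYP-D3(BJ)/def2-SVP in the gas phase that comes to 97.9 kcal/mol, set beside a barrier in electronic energy above the minimum at the reactant end of the path at B3LYP-D3(BJ)/def2-SVP in the gas phase that comes to 96.8 kcal/mol. The blind forecast of 55.0 kcal/mol for the barrier in electronic energy above the minimum at the reactant end of the path at B3LYP-D3(BJ)/def2-SVP in the gas phase was 41.8 kcal/mol too low.

How many stages does the path have? The blind forecast that the path would run in one stage holds: the path runs in one stage.

How do C6-C1 and C5-C6 compare in their timing? C6-C1 reaches half of its change at 39% of the stretch of the path in which the bonds change; C5-C6 reaches half of its change at 56% of that stretch. C6-C1 is further along than C5-C6 at the transition state. As to the sequence, the blind forecast that C6-C1 would change before C5-C6 along the path has the numbers leaning its way: they put C6-C1 ahead, though not by enough on every measure for a firm call.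

C5-C6 and C6-C1 come up once more at the far side of the stretch. 99% into the stretch of the path in which the bonds change, the electronic energy at B3LYP-D3(BJ)/def2-SVP in the gas phase stands at 60.4 kcal/mol above the minimum at the reactant end of the path; C5-C6 is 1.91 Å long (bond order 0.90), C6-C1 is 2.39 Å long (0.02).

At 99% of that stretch the path is not yet at its end: the energy there lies 71.0 kcal/mol above the minimum at the product end of the path. The step carries a reaction energy in electronic energy between the minima at the two ends of the path at B3LYP-D3(BJ)/def2-SVP in the gas phase that comes to -10.6 kcal/mol.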